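`N[n:7]1[cH:3][n:1][cH:9][c:2]1O`

What becomes of the ring in this amino hydroxy imidazole, and how firmly can I hold on to its barrier?

An amino group sits on N7 and a hydroxy group on C2, its neighbour in the ring, while C3 and C9 each carry one hydrogen and N1 carries no substituent: `N[n:7]1[cH:3][n:1][cH:9][c:2]1O>>N/[N:7]=[C:2](\O)[CH:9]1[N:1]=[CH:3]1`. Steps of two public data sets, computed anew, with the same pattern of forming, breaking and order-changing bonds between the same elements make up its class.

Take the reactant slowly. It is an imidazole, a five-membered ring that runs from N7 to C3, on to N1, on to C9, on to C2 and back to N7. C3 stands between the two ring nitrogens, and C9 stands between N1 and C2. C2 has N7 on one side and C9 on the other. Every bond that changes joins two of these ring atoms; the amino group stays on N7 and the hydroxy group stays on C2.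

One bond forms and one breaks. C3-C9 forms across the ring, between the two carbons that flank N1. N7-C3 breaks, and that opens the five-membered ring. Four bonds change in order. C2-C9 drops to a single bond, and C9-N1 drops to a single bond as well. N7-C2 rises to a double bond, and C3-N1 rises to a double bond.

The product has a new three-membered ring of C3, C9 and N1, and C3 and C9 each keep their hydrogen. That ring hangs from C2, which now bears the hydroxy group and a double bond to N7, and N7 stands outside any ring with its amino group.

The geometries come from B3LYP-D3(BJ)/def2-SVP; the barriers, electronic energies in the gas phase, count from the minimum at the reactant end of the path. This step's barrier is 95.9 kcal/mol at B3LYP/def2-SVP and 96.1 kcal/mol at B3LYP-D3(BJ)/def2-SVP: it moves by +0.2 kcal/mol. The 52 steps of its class computed alike show +0.2 kcal/mol in the median for that change, eight of ten between -0.2 kcal/mol and +0.5 kcal/mol: this step lies inside that span. Between B3LYP/def2-SVP and B3LYP-D3(BJ)/def2-SVP the class's median move is small, +0.2 kcal/mol: on a next step of this class computed alike it is the allowance that counts: 0.4 kcal/mol around the barrier at B3LYP/def2-SVP with the median added, as in eight of ten or more of these steps. On this step itself 95.9 kcal/mol with the median added gives 96.1 kcal/mol, 0.0 kcal/mol from the 96.1 kcal/mol at B3LYP-D3(BJ)/def2-SVP: within that allowance; without the median added the miss is 0.2 kcal/mol; this step is one of the 52 steps counted.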